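`CC(C)(C)[C:6]#[N+:1][CH-:5]/[C:4](C(F)(F)F)=[N:9]/C`

I start with what hangs on the reacting atoms. A tert-butyl group sits on C6, and C6 is tied to N1 by a triple bond as drawn. N1 carries the positive charge, and its neighbour C5, a carbon with one hydrogen, carries the negative charge. C4 stands next to C5 and bears the trifluoromethyl group, while N9, doubly bonded to C4, bears a methyl group. The step runs `CC(C)(C)[C:6]#[N+:1][CH-:5]/[C:4](C(F)(F)F)=[N:9]/C>>CC(C)(C)[c:6]1[n:9](C)[c:4](C(F)(F)F)[cH:5][n:1]1`.

As drawn, from left to right, this step is a ring closure of a C-imidoyl nitrile ylide to an imidazole.

C6 and N9 lie at the two ends of the open chain, and C6-N9 is the new bond. Drawn in the usual way, C5-C4 rises to a double bond, C6-N1 drops to a double bond and C4-N9 drops to a single bond. The product is a five-membered ring holding two nitrogens, with the tert-butyl group on the carbon between them.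

How high is the barrier to this closure? What happens to that number as the kind of energy changes, and what happens when the method changes on the same structures?

What follows is electronic energy at ωB97M-V/def2-TZVP on geometries from B3LYP-D3(BJ)/def2-SVP in the gas phase, with each barrier counted from the reactant at its lowest located minimum, wherever nothing else is named. For this closure the calculation finds a 0.2 kcal/mol barrier in electronic energy above the reactant at its lowest located minimum at ωB97M-V/def2-TZVP//B3LYP-D3(BJ)/def2-SVP in the gas phase.

Now I walk through the kinds of energy, one rung at a time. The next rung shows a 0.1 kcal/mol barrier in electronic energy with zero-point energy above the reactant at its lowest located minimum at ωB97M-V/def2-TZVP//B3LYP-D3(BJ)/def2-SVP in the gas phase. For comparison, the barrier, counted from the reactant at its lowest located minimum, moves by 0.1 kcal/mol when electronic energy with zero-point energy takes the place of electronic energy at B3LYP-D3(BJ)/def2-SVP in the gas phase: the two values count as about the same.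

The rung after that carries a -0.5 kcal/mol barrier in enthalpy above the reactant at its lowest located minimum at ωB97M-V/def2-TZVP//B3LYP-D3(BJ)/def2-SVP in the gas phase. On the geometry's own method, the barrier, counted from the reactant at its lowest located minimum, moves by 0.7 kcal/mol when enthalpy takes the place of electronic energy at B3LYP-D3(BJ)/def2-SVP in the gas phase: the two values count as about the same.

Then comes a 1.5 kcal/mol barrier in free energy (harmonic, 1 atm) above the reactant at its lowest located minimum at ωB97M-V/def2-TZVP//B3LYP-D3(BJ)/def2-SVP in the gas phase. Back on the geometry's method, the barrier, counted from the reactant at its lowest located minimum, rises by 1.3 kcal/mol when free energy (harmonic, 1 atm) takes the place of electronic energy at B3LYP-D3(BJ)/def2-SVP in the gas phase.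

The treatment of low modes after Grimme gives each vibration an entropy between that of a harmonic oscillator and that of a free rotor, and the softer the vibration, the nearer it lies to the rotor, while zero-point energy and enthalpy stay harmonic. With that treatment the closure shows a 0.9 kcal/mol barrier in free energy (low modes after Grimme, 1 atm) above the reactant at its lowest located minimum at ωB97M-V/def2-TZVP//B3LYP-D3(BJ)/def2-SVP in the gas phase. The matching comparison is this: the barrier, counted from the reactant at its lowest located minimum, moves by 0.7 kcal/mol when free energy (low modes after Grimme, 1 atm) takes the place of electronic energy at B3LYP-D3(BJ)/def2-SVP in the gas phase: the two values count as about the same.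

Changing the standard state brings a 1.5 kcal/mol barrier in free energy (harmonic, 1 M) above the reactant at its lowest located minimum at ωB97M-V/def2-TZVP//B3LYP-D3(BJ)/def2-SVP in the gas phase. The same change on the softened treatment brings a 0.9 kcal/mol barrier in free energy (low modes after Grimme, 1 M) above the reactant at its lowest located minimum at ωB97M-V/def2-TZVP//B3LYP-D3(BJ)/def2-SVP in the gas phase.

Now I hold the structures still and swap the method. Level after level on the same structures (the saddle point and the minima on both sides, from B3LYP-D3(BJ)/def2-SVP), the barrier in electronic energy above the reactant at its lowest located minimum in the gas phase reads 1.1 kcal/mol at B3LYP-D3(BJ)/def2-SVP, 0.9 kcal/mol at B3LYP-D3(BJ)/6-31G(d), 1.3 kcal/mol at PBE0-D3(BJ)/def2-SVP, 1.2 kcal/mol at PBE0-D3(BJ)/def2-TZVP and 0.2 kcal/mol at ωB97M-V/def2-TZVP. Taking the swaps one at a time, going from B3LYP-D3(BJ)/def2-SVP to B3LYP-D3(BJ)/6-31G(d)//B3LYP-D3(BJ)/def2-SVP, in electronic energy in the gas phase, moves the barrier, counted from the reactant at its lowest located minimum, by 0.2 kcal/mol: the two values count as about the same. In the same way, going from B3LYP-D3(BJ)/def2-SVP to PBE0-D3(BJ)/def2-SVP//B3LYP-D3(BJ)/def2-SVP, in electronic energy in the gas phase, moves the barrier, counted from the reactant at its lowest located minimum, by 0.2 kcal/mol: the two values count as about the same. And going from B3LYP-D3(BJ)/def2-SVP to PBE0-D3(BJ)/def2-TZVP//B3LYP-D3(BJ)/def2-SVP, in electronic energy in the gas phase, moves the barrier, counted from the reactant at its lowest located minimum, by 0.1 kcal/mol: the two values count as about the same.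

The step brings a reaction energy that comes to -59.8 kcal/mol in electronic energy between the minima at the two ends of the path at B3LYP-D3(BJ)/def2-SVP in the gas phase. The step also brings a reaction energy that comes to -67.1 kcal/mol in electronic energy between the minima at the two ends of the path at ωB97M-V/def2-TZVP//B3LYP-D3(BJ)/def2-SVP in the gas phase.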